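A: Start from `C[Si](C)(C)C/[CH:3]=[CH:8]/[CH2:4][O:1][C:2]#[N:7]`. A trimethylsilyl group sits on a methylene carbon, and that carbon is bonded to C3. C3 and C8 are the two ends of the alkene, C4 is a methylene carbon on C8, and C4 carries O1 of a cyanate group. The product is `C[Si](C)(C)C[C@@H:3]([CH:8]=[CH2:4])[N:7]=[C:2]=[O:1]`.

B: Which bonds have to change?

A: N7-C3 forms and O1-C4 breaks. C8-C3 drops to a single bond, and C4-C8 rises to a double bond. In the cyanate part, C2-O1 rises to a double bond, and C2-N7 drops from a triple to a double bond. The reacting atoms form a ring of six atoms at the transition state.

B: What would one expect for the energies, from the structures alone?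

A: The forecaster judged the cyanate to be much less stable than the isocyanate. It thought that the less substituted new alkene would cost something, but that the isocyanate gain should outweigh it. A strongly downhill step was expected.

B: And the climb?

A: The forecaster pictured partial positive charge on the allyl part at the transition state. It reasoned that silicon, placed beta to C3, would stabilise that charge. The forecaster concluded that the barrier should lie below that of a bare allyl cyanate.

B: State the convention before any value.

A: Here it is: unless something else is named, an energy here is an electronic energy at ωB97M-V/def2-TZVP on geometries from B3LYP-D3(BJ)/def2-SVP in the gas phase, and a barrier is counted from the reactant at its lowest located minimum. For the climb itself, the blind forecast of 21.0 kcal/mol for the barrier in electronic energy above the reactant at its lowest located minimum at ωB97M-V/def2-TZVP//B3LYP-D3(BJ)/def2-SVP in the gas phase was 3.4 kcal/mol too high.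

B: Now the energy of the whole step.

A: The blind forecast of -26.0 kcal/mol for the reaction energy in electronic energy between the separate, relaxed molecules of the two sides at ωB97M-V/def2-TZVP//B3LYP-D3(BJ)/def2-SVP in the gas phase was 4.1 kcal/mol too low.

B: What do the same geometries give at the other levels?

A: Side by side, on the geometries optimised at B3LYP-D3(BJ)/def2-SVP, the saddle point's and those of the minima on both sides, the barrier in electronic energy above the reactant at its lowest located minimum in the gas phase comes to 14.6 kcal/mol at B3LYP-D3(BJ)/def2-SVP, 13.3 kcal/mol at B3LYP-D3(BJ)/6-31G(d), 19.8 kcal/mol at M06-2X/6-311+G(d,p) and 17.6 kcal/mol at ωB97M-V/def2-TZVP.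

B: And the shifts against the level of the geometries?

A: Going from B3LYP-D3(BJ)/def2-SVP to B3LYP-D3(BJ)/6-31G(d)//B3LYP-D3(BJ)/def2-SVP, in electronic energy in the gas phase, lowers the barrier, counted from the reactant at its lowest located minimum, by 1.3 kcal/mol. In the other direction, going from B3LYP-D3(BJ)/def2-SVP to M06-2X/6-311+G(d,p)//B3LYP-D3(BJ)/def2-SVP, in electronic energy in the gas phase, raises the barrier, counted from the reactant at its lowest located minimum, by 5.2 kcal/mol.

B: What does a continuum around the molecule do?

A: For toluene, going from the gas phase to a conductor-like polarizable continuum model of toluene at B3LYP-D3(BJ)/def2-SVP, in electronic energy, lowers the barrier, counted from the reactant at its lowest located minimum, by 2.1 kcal/mol, and going from the gas phase to the SMD (solvation model based on density) continuum model of toluene at B3LYP-D3(BJ)/def2-SVP, in electronic energy, lowers the barrier, counted from the reactant at its lowest located minimum, by 2.1 kcal/mol.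

B: Acetonitrile?

A: Going from the gas phase to a conductor-like polarizable continuum model of acetonitrile at B3LYP-D3(BJ)/def2-SVP, in electronic energy, lowers the barrier, counted from the reactant at its lowest located minimum, by 4.0 kcal/mol, and going from the gas phase to the SMD (solvation model based on density) continuum model of acetonitrile at B3LYP-D3(BJ)/def2-SVP, in electronic energy, lowers the barrier, counted from the reactant at its lowest located minimum, by 4.0 kcal/mol.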